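The ethyl member is `CC[S@:5](=O)[O:1][CH2:8][CH:6]=[C:7](C)C>>CC[S:5](=O)(=[O:1])[C:7](C)(C)[CH:6]=[CH2:8]`, and the cyclopropyl member is `C[C:7](C)=[CH:6][CH2:8][O:1][S@:5](=O)C1CC1>>C[C:7](C)([CH:6]=[CH2:8])[S:5](=O)(C1CC1)=[O:1]`.

Taken from left to right as drawn, each of the two reactions is a [2,3] rearrangement of an allyl sulfinate to an allyl sulfone.

The single change between the two structures is the group on S5: an ethyl group in the ethyl member, a cyclopropyl group in the cyclopropyl member. On the left-hand side of each reaction stands the allyl sulfinate. Its S5 bears the varied group and one doubly bonded oxygen, and O1 joins S5 to the three-carbon chain C8, C6, C7, with a double bond between C6 and C7 and two methyl groups on C7. On the right-hand side stands the allyl sulfone. Its S5 bears two doubly bonded oxygens, O1 among them, and its C7 bears S5, the two methyl groups and a vinyl end made of C6 and C8. For both reactions alike, the right-hand side has the new bond C7-S5, and the C8-O1 bond is lost. O1-S5 rises to a double bond, C6-C8 rises to a double bond, and C7-C6 drops to a single bond. On each side the changed group stands directly on S5, an atom whose bonds change. The ethyl group is attached through its methylene carbon, the cyclopropyl group through a ring carbon.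

For both members the reaction energy is taken between the reactant and the product, each at its lowest located minimum, right-hand side less left-hand side; the structures of reactants and products were optimised once, at B3LYP-D3(BJ)/def2-SVP, and both levels use them; the reaction energies compared are electronic ones, for the gas phase; a difference of 1.0 kcal/mol or less is too close to call; above that, the lower reaction energy is the more negative or less positive one.

The ethyl member has a reaction energy of -8.6 kcal/mol at M06-2X/def2-TZVP, the cyclopropyl member one of -10.4 kcal/mol; the difference comes to 1.8 kcal/mol, and the lower value belongs to the cyclopropyl member.

For the reaction energy at ωB97M-V/def2-TZVP the calculation returns -10.6 kcal/mol for the ethyl member and -12.0 kcal/mol for the cyclopropyl member: a difference of 1.4 kcal/mol, and the cyclopropyl member lies lower.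

On paper, the cyclopropyl member's reaction forwards and the ethyl member's backwards add up to an exchange, whose energy is the cyclopropyl member's reaction energy less the ethyl member's.

The shifts from M06-2X/def2-TZVP to ωB97M-V/def2-TZVP are -2.0 kcal/mol (the ethyl member) and -1.6 kcal/mol (the cyclopropyl member): the difference goes from -1.8 kcal/mol to -1.4 kcal/mol, a change of 0.4 kcal/mol.

In this class, where 98 pairs of 66 reactions are counted, signs aside, the median is 2.0 kcal/mol for a reaction energy's shift and 0.3 kcal/mol for a difference's change, and 0.5 kcal/mol bounds the change in eight pairs out of ten; for the 63 pairs that can be ranked at M06-2X/def2-TZVP, the ranking at ωB97M-V/def2-TZVP is the same in 58, reversed in none and too close to call in 5; the pairs counted for the class include this pair.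

For one more pair from the class, the difference at ωB97M-V/def2-TZVP can be put equal to the one at M06-2X/def2-TZVP, a rule that is off by 0.5 kcal/mol or less eight times out of ten; in 58 of the 63 ranked pairs the lower member stays the same; single reaction energies are shifted at least twice as much, 2.0 kcal/mol against 0.3 kcal/mol in the median; the counts compare one setting with the other and give no verdict on either level.

In this pair the difference changes by 0.4 kcal/mol, within the rule's 0.5 kcal/mol; and the cyclopropyl member keeps the lower reaction energy from M06-2X/def2-TZVP to ωB97M-V/def2-TZVP.

How often such an estimate holds was counted on some computed cases of the class; for further cases it may hold less often.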